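What happens in `C[N:1]([SiH3:6])[C:2](C(F)F)=[O:9]>>C/[N:1]=[C:2](\C(F)F)[O:9][SiH3:6]`, and what do two kinds of calculation give for the barrier of this step?

The bond to be made is Si6-O9, and the bond to be broken is Si6-N1. As drawn, from left to right, this step is a 1,3-shift of a silyl group from nitrogen to oxygen. The reactant is an amide of difluoroacetic acid. Its nitrogen N1 bears three groups: a methyl group, the silyl group on Si6 and the carbonyl carbon C2. C2 bears the difluoromethyl group and is double-bonded to O9. Si6 carries three hydrogens, and N1 and O9 are both bound to C2, which stands between them. In the product, N1-C2 rises to a double bond and C2-O9 drops to a single bond. N1 now bears the methyl group and C2 alone, and O9 links C2 to Si6.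

Counted from the reactant at its lowest located minimum: electronic energies, gas phase, geometries from B3LYP-D3(BJ)/def2-SVP throughout. This step's barrier reads 16.5 kcal/mol at B3LYP-D3(BJ)/def2-SVP and 15.8 kcal/mol at B3LYP-D3(BJ)/def2-TZVP, a move by -0.7 kcal/mol. Eight of ten of the 185 steps of its class computed alike show a move between -0.9 kcal/mol and -0.2 kcal/mol, with a median of -0.5 kcal/mol: this step lies inside that span. What to allow for on a next step of this class computed alike: 0.4 kcal/mol around the barrier at B3LYP-D3(BJ)/def2-SVP with the class's median added, as in eight of ten or more of these steps. Taken as it is, this step's barrier at B3LYP-D3(BJ)/def2-SVP misses the one at B3LYP-D3(BJ)/def2-TZVP by 0.7 kcal/mol; with the median added the sum reads 16.0 kcal/mol and misses by 0.2 kcal/mol: within the allowance. This step is one of the 185 steps counted.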